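In the reaction `O=C[c:1]1[cH:7][cH:9]o[cH:4]1.c1coc([CH:5]=[O:8])n1>>O=C[C:1]1=[CH:7][C@H:9]2O[C@@H:4]1[O:8][C@H:5]2c1ncco1`, the formyl group sits on C1 of the furan ring, next to the reacting carbon C4, and the ring oxygen is bonded to both C4 and C9. In the other partner, the carbonyl carbon C5 carries the oxazole ring. C9-C5 and C4-O8 are the two new bonds. C5-O8 drops to a single bond, and so do C1-C4 and C9-C7, while C7-C1 rises to a double bond. In the product the former ring oxygen still bridges C4 and C9, and O8 links C4 to C5. The step drawn here, read from left to right, is a hetero-Diels-Alder reaction of a diene with a heterodienophile. The transition state is endo, and its reacting atoms form a ring of six atoms.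

How high is the barrier of this saddle point, and how far does that number move with the kind of energy and with the level of theory? The level is ωB97M-V/def2-TZVP//B3LYP-D3(BJ)/def2-SVP in the gas phase, the energies are given in electronic energy and a barrier is counted from the separated molecules, unless something else is named. The calculation gives a barrier of 23.4 kcal/mol in electronic energy above the separated molecules at ωB97M-V/def2-TZVP//B3LYP-D3(BJ)/def2-SVP in the gas phase. With zero-point energy included, the same saddle point has a barrier of 24.6 kcal/mol in electronic energy with zero-point energy above the separated molecules at ωB97M-V/def2-TZVP//B3LYP-D3(BJ)/def2-SVP in the gas phase. Next comes a barrier of 24.0 kcal/mol in enthalpy above the separated molecules at ωB97M-V/def2-TZVP//B3LYP-D3(BJ)/def2-SVP in the gas phase. The step then shows a barrier of 37.5 kcal/mol in free energy (harmonic, 1 atm) above the separated molecules at ωB97M-V/def2-TZVP//B3LYP-D3(BJ)/def2-SVP in the gas phase.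

The treatment of low modes after Grimme places the entropy of each vibration between that of a harmonic oscillator and that of a free rotor, nearer the rotor the softer the vibration, and leaves zero-point energy and enthalpy harmonic. This treatment yields a barrier of 38.4 kcal/mol in free energy (low modes after Grimme, 1 atm) above the separated molecules at ωB97M-V/def2-TZVP//B3LYP-D3(BJ)/def2-SVP in the gas phase. A change of standard state brings a barrier of 35.6 kcal/mol in free energy (harmonic, 1 M) above the separated molecules at ωB97M-V/def2-TZVP//B3LYP-D3(BJ)/def2-SVP in the gas phase. With the low modes after Grimme, the same standard state brings a barrier of 36.5 kcal/mol in free energy (low modes after Grimme, 1 M) above the separated molecules at ωB97M-V/def2-TZVP//B3LYP-D3(BJ)/def2-SVP in the gas phase.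

What do other levels of theory give on unchanged geometries? On the geometries optimised at B3LYP-D3(BJ)/def2-SVP, the saddle point's and those of the minima on both sides, the barrier in electronic energy above the separated molecules in the gas phase comes to 23.2 kcal/mol at B3LYP-D3(BJ)/def2-SVP, 29.0 kcal/mol at B3LYP/6-31G(d), 26.8 kcal/mol at B3LYP-D3(BJ)/def2-TZVP, 20.7 kcal/mol at M06-2X/6-31G(d) and 23.4 kcal/mol at ωB97M-V/def2-TZVP. Each of the remaining levels can be set against the level of the geometries themselves. In electronic energy in the gas phase, the change from B3LYP-D3(BJ)/def2-SVP to B3LYP/6-31G(d)//B3LYP-D3(BJ)/def2-SVP raises the barrier, counted from the separated molecules, by 5.8 kcal/mol. In electronic energy in the gas phase, the change from B3LYP-D3(BJ)/def2-SVP to B3LYP-D3(BJ)/def2-TZVP//B3LYP-D3(BJ)/def2-SVP raises the barrier, counted from the separated molecules, by 3.6 kcal/mol. In electronic energy in the gas phase, the change from B3LYP-D3(BJ)/def2-SVP to M06-2X/6-31G(d)//B3LYP-D3(BJ)/def2-SVP lowers the barrier, counted from the separated molecules, by 2.5 kcal/mol.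

Where does the step lead? The path has a reaction energy that comes to 10.9 kcal/mol in electronic energy between the minima at the two ends of the path at ωB97M-V/def2-TZVP//B3LYP-D3(BJ)/def2-SVP in the gas phase. It also has a reaction energy that comes to 18.5 kcal/mol in electronic energy between the minima at the two ends of the path at B3LYP-D3(BJ)/def2-SVP in the gas phase.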